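Bonds to make and break, on the reaction as drawn: `C[C@H:8]1[CH2:2][C:5](c2ccc([N+](=O)[O-])cc2)=[N:6]1>>C/[CH:8]=[N:6]\[C:5](c1ccc([N+](=O)[O-])cc1)=[CH2:2]`. C2-C8 breaks. That is the one sigma bond lost, and no new pair of atoms gets joined: every other connection on the right-hand side is already there on the left. The rest of the work is in the bond orders. C2-C5 rises to a double bond, N6-C8 rises to a double bond, and C5-N6 drops to a single bond.

A chemist draws this with two curved arrows. The electron pair of C2-C8 swings over to lie between C2 and C5, and the second pair of the double bond between C5 and N6 swings over to lie between N6 and C8. No hydrogen moves in that bookkeeping: C2 starts as a ring methylene and ends as the terminal methylene of the product, and C8 keeps its hydrogen and its methyl group.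

Now the starting material. It is a four-membered ring, running C8, C2, C5, N6 and back to C8, with one carbon-nitrogen double bond in the ring. C5 carries the para-nitrophenyl group, and C8 carries the methyl group and is a stereocentre. None of the bonds of the nitrophenyl group is among those that change as drawn, and it stays attached to C5 on both sides of the arrow.

The product is an open chain. Read along it, it runs from the methyl group through C8, N6 and C5 to C2, with the nitrogen inside the chain and a double bond on each side of it. C8 has three neighbours in the product and is no longer a stereocentre, and the drawing places the methyl group and C5 on the same side of the new double bond.

How high is the pass between these two structures?

No structure was relaxed in a solvent: each number there rests on single points at the gas-phase geometries and is set against the gas phase; energies are electronic, at B3LYP-D3(BJ)/def2-SVP, the barrier counted from the minimum at the reactant end of the path; 0.5 kcal/mol or less counts as about the same. The calculation gives the ring opening a barrier of 38.0 kcal/mol in the gas phase. Acetonitrile raises the barrier by 0.2 kcal/mol in the conductor-like model and raises it by 1.1 kcal/mol in SMD: the first counts as about the same as in the gas phase. Toluene raises the barrier by 0.1 kcal/mol in the conductor-like model and raises it by 0.9 kcal/mol in SMD: the first counts as about the same as in the gas phase. Acetonitrile and toluene leave the barrier about where the other does, 0.1 kcal/mol apart, both in the conductor-like model. Charges are IAO charges. The labelled atoms are C2, C5, N6 and C8 as drawn, and at them C2-C8 breaks, C2-C5 rises to a double bond, N6-C8 rises to a double bond and C5-N6 drops to a single bond. At the transition state the labelled atoms bear 0.11 e more charge, signs aside, than at the reactant end of the path. Take 100 steps computed alike whose labelled atoms bear over 0.10 e more charge, signs aside, at the transition state: acetonitrile in the conductor-like model lowers the barrier in 64 of them, leaves it about the same in 21 and raises it in 15; this step is among the 21 with about the same barrier; in SMD acetonitrile raises this step's barrier.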